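Which bonds have to be made and broken in `C[c:11]1[n:9][n:5][cH:2][n:10][n:8]1.CS(=O)(=O)[C:1](C)=[CH2:3]>>CS(=O)(=O)[C@:1]1(C)[C@H:2]2[N:5]=[N:9][C@:11](C)([N:8]=[N:10]2)[CH2:3]1`, and what does the step look like atom by atom?

The step drawn here, read from left to right, is a Diels-Alder reaction of an azine with an alkene.

Two bonds have to be made: C11-C3 and C2-C1. No pair of atoms comes apart; what is given up is multiple-bond character. Start with the left side. One molecule is a six-membered ring of two carbons and four nitrogens, with two nitrogens between C2 and C11 on either path round the ring. C2 carries a hydrogen and C11 a methyl group. The other molecule is an alkene with a double bond between C1 and C3: C3 is a methylene end, and C1 bears a methyl group and a methylsulfonyl group.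

The right side holds a single molecule, a bridged bicycle. The methyl-bearing C11 is now bonded to the methylene carbon C3, and the hydrogen-bearing C2 to the sulfonyl-bearing C1. C3-C1 drops to a single bond. C2 and C11 are the bridgeheads, linked by three bridges of two atoms each: N9-N5, N8-N10 and the pair C1 and C3. N9-N5 and N8-N10 each rise to a double bond, while C11-N8, C11-N9, N10-C2 and N5-C2 are drawn as single bonds. C1, C2 and C11 are stereocentres as drawn.

By reaction energy is meant the difference between the separate, relaxed molecules of the two sides; the geometries come from B3LYP-D3(BJ)/def2-SVP and stay the same at both levels; electronic energies in the gas phase are used throughout. From B3LYP-D3(BJ)/def2-SVP to ωB97M-V/def2-TZVP this step's reaction energy goes from -23.8 kcal/mol to -24.4 kcal/mol: a shift of -0.6 kcal/mol. In this class, with 586 steps counted, the same change of level shifts the reaction energy by -3.8 kcal/mol in the median, by -5.1 kcal/mol to -2.7 kcal/mol in eight of ten; this step, one of those counted, lies over that span. With a further step of this class in hand, the reaction energy at ωB97M-V/def2-TZVP is estimated as the one at B3LYP-D3(BJ)/def2-SVP less 3.8 kcal/mol; 1.3 kcal/mol is the margin, that span's farthest reach from its median; that margin is on the change of level alone. This step by the rule: -23.8 kcal/mol less 3.8 kcal/mol comes to -27.6 kcal/mol; at ωB97M-V/def2-TZVP the calculation gives -24.4 kcal/mol; the difference, 3.2 kcal/mol, is outside the margin.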